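`C[C:3]#[N+:4][CH2-:7].CCC[C:9]#[C:5]C>>CCC[C:9]1=[C:5](C)[C:3](C)=[N:4][CH2:7]1`

`[CH:3]#[N+:4][CH2-:7].CCC[C:9]#[C:5]C>>CCC[C:9]1=[C:5](C)[CH:3]=[N:4][CH2:7]1`

One class holds both reactions shown: taken from left to right as drawn, either one is a 1,3-dipolar cycloaddition of a nitrile ylide to an alkyne.

The methyl member and the hydrogen member share their alkyne: its triple bond runs between C5, which bears a methyl group, and C9, which bears a propyl chain. On the left-hand side of each, this alkyne stands beside a nitrile ylide, the chain C3, N4, C7, with a triple bond from C3 to N4, a formal positive charge on N4 and a formal negative charge on the methylene end C7. On the right-hand side of each stands one neutral molecule with a five-membered ring of C3, N4, C7, C9 and C5. The right-hand side has two bonds that the left-hand side lacks: C3-C5 forms and C7-C9 forms. No bond is lost outright. C5-C9 is triple on the left and double on the right, the carbon-nitrogen bond at C3 likewise, and the two formal charges are gone. The one change of group lies on C3: the methyl member has a methyl group there, the hydrogen member a hydrogen atom. On both sides that group sits directly on C3, an atom whose bonds change; on the right-hand side C3 stands in the ring between N4 and C5.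

The level B3LYP-D3(BJ)/def2-SVP and the gas phase are common to the four reaction energies; a difference of 1.0 kcal/mol or less is too close to call; above that, the lower reaction energy is the more negative or less positive one; the same structures, optimised at B3LYP-D3(BJ)/def2-SVP, are used for both kinds of energy, and the harmonic frequencies come from that level; for both members the reaction energy is taken between the separate, relaxed molecules of the two sides, right-hand side less left-hand side; in the free energies the temperature is 298.15 K and each molecule is an ideal gas at 1 atm; a product that is one molecule has less free motion than the two reactants had, and only the free energy counts that loss of entropy.

The reaction energies in electronic energy are -90.6 kcal/mol (the methyl member) and -89.8 kcal/mol (the hydrogen member); neither is named as the lower, since 0.8 kcal/mol is too close to call.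

In free energy, -70.8 kcal/mol is computed as the reaction energy of the methyl member, -69.5 kcal/mol as that of the hydrogen member, so that the methyl member lies 1.3 kcal/mol lower.

The hydrogen member's reaction energy less the methyl member's equals the energy of an exchange on paper, in which the hydrogen member's reaction runs forwards and the methyl member's backwards.

The shifts from electronic energy to free energy are +19.8 kcal/mol (the methyl member) and +20.3 kcal/mol (the hydrogen member); the difference reads +0.8 kcal/mol in electronic energy and +1.3 kcal/mol in free energy and so changes by 0.5 kcal/mol.

In this class, where 175 pairs of 187 reactions are counted, 0.4 kcal/mol is the median size of a difference's change, 19.3 kcal/mol that of a reaction energy's shift; in eight pairs out of ten the change is 0.8 kcal/mol or less; a lower member can be named in electronic energy in 99 pairs: in free energy the same member is lower in 82, the other in none, and the call is too close in 17; the pairs counted for the class include this pair.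

Given a further pair from this class, take the difference as it stands in electronic energy and use that value in free energy: eight pairs out of ten stay within 0.8 kcal/mol; the ranking is kept in 82 of 99 ranked pairs; one reaction energy alone shifts by 19.3 kcal/mol in the median, at least double the 0.4 kcal/mol of a difference; what is measured is the change of the kind of energy, not the error of the harmonic treatment.

The rule, applied to this pair, misses by 0.5 kcal/mol, within the 0.8 kcal/mol allowed; the call is too close in electronic energy; in free energy the lower reaction energy belongs to the methyl member.

How often such an estimate holds was counted on some computed cases of the class; for further cases it may hold less often.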